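`c1cc([S@@:2]([S:6][CH3:3])=[O:1])ccn1`

Start at the sulfur S2 of `[CH3:3][S:6][S@@:2](=[O:1])c1ccncc1`: it carries the oxygen O1, a pyridine ring joined through the ring carbon opposite the nitrogen, and a second sulfur, S6. On S6 sits a methyl group, whose carbon is C3 and one of whose hydrogens is named H3. The step as drawn is `c1cc([S@@:2]([S:6][CH3:3])=[O:1])ccn1>>[CH2:3]=[S:6].c1cc([S:2][OH:1])ccn1`. As drawn, from left to right, this step is a syn elimination of a thiosulfinate over five centres, giving a thiocarbonyl compound and a sulfenic acid. The left side is a single molecule, with S2 drawn as a stereocentre and O1 doubly bonded to it. The right side has two molecules. One is the thiocarbonyl compound `[CH2:3]=[S:6]`, where C3 carries two hydrogens and a double bond to S6. The other is the sulfenic acid `[OH:1][S:2]c1ccncc1`, where S2 holds the pyridine ring and a single bond to O1, and O1 carries the former H3. H3-C3 breaks and H3-O1 forms: H3 passes from carbon to oxygen. S6-S2 breaks, which parts the two sulfurs and with them the two product molecules. C3-S6 rises to a double bond. On the left, C3 has only S6 and hydrogens as neighbours, and S6 has only C3 and S2. The two levels differ in how the energy is computed, not in the structures: the geometries are those of B3LYP-D3(BJ)/def2-SVP; each reaction energy is taken between the separate, relaxed molecules of the two sides; the comparison is of electronic energies in the gas phase. From B3LYP-D3(BJ)/def2-SVP to ωB97M-V/def2-TZVP this step's reaction energy goes from 18.7 kcal/mol to 24.3 kcal/mol; that is a shift of +5.6 kcal/mol. Among the 96 steps counted for this class, the shift has a median of +4.5 kcal/mol, eight of ten from +2.8 kcal/mol to +6.2 kcal/mol; this step, one of those counted, lies inside that span. With a further step of this class in hand, the estimate of the reaction energy at ωB97M-V/def2-TZVP is the value at B3LYP-D3(BJ)/def2-SVP plus 4.5 kcal/mol, with a margin of 1.7 kcal/mol, as far as that span reaches from the median; that margin is on the change of level alone. Worked on this step, 18.7 kcal/mol plus 4.5 kcal/mol makes 23.2 kcal/mol; the value computed at ωB97M-V/def2-TZVP is 24.3 kcal/mol; the two values lie 1.1 kcal/mol apart, inside the margin; the rule aside, 5.6 kcal/mol separates the value at B3LYP-D3(BJ)/def2-SVP from the value at ωB97M-V/def2-TZVP.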